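`Fc1c(F)c(F)c([C:10]2=[CH:6][C@@H:1]3[CH:2]=[CH:4][C@H:7]2[CH2:3][CH2:8]3)c(F)c1F`

Which bonds break in this bicyclic diene, and how high is the barrier?

Begin with what sits on the atoms that matter. C10 carries a pentafluorophenyl group, a benzene ring with fluorine on all five remaining positions, and the rest of the skeleton bears only hydrogen. C10 is doubly bonded to C6, and C6 is joined to the bridgehead C1. The other bridgehead, C7, is the direct neighbour of C10. Three bridges link C1 and C7: C6 and C10 with their double bond, C2 and C4 with another double bond, and C8 and C3, two methylene carbons joined by a single bond. Any two of these bridges close a six-membered ring, so the skeleton holds three such rings.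

Now the reaction as drawn: `Fc1c(F)c(F)c([C:10]2=[CH:6][C@@H:1]3[CH:2]=[CH:4][C@H:7]2[CH2:3][CH2:8]3)c(F)c1F>>Fc1c(F)c(F)c(-[c:10]2[cH:6][cH:1][cH:2][cH:4][cH:7]2)c(F)c1F.[CH2:3]=[CH2:8]`.

On the right, the methylene bridge has left as ethene, and the remaining six skeleton carbons form a benzene ring with the pentafluorophenyl group still on C10. Look at that ring in the reactant: it has two double bonds, C6-C10 and C4-C2, with the saturated carbons C1 and C7 between them. Two bonds must break to free the bridge, C1-C8 and C7-C3, and no new bond forms between separate atoms. Everything else is a change of bond order. C3-C8 rises to a double bond in ethene. C1-C6, C1-C2, C10-C7 and C7-C4 gain double-bond character as the ring becomes benzene, and C6-C10 and C4-C2 give up double-bond character in the same step.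

No structure was relaxed in a solvent: each number there rests on single points at the gas-phase geometries and is set against the gas phase; energies are electronic, at B3LYP-D3(BJ)/def2-SVP, the barrier counted from the minimum at the reactant end of the path; 0.5 kcal/mol or less counts as about the same. For this step the calculation finds a barrier of 29.4 kcal/mol in the gas phase. For acetonitrile, the conductor-like model lowers the barrier by 0.6 kcal/mol; SMD leaves it unchanged to the tenth of a kcal/mol: the second counts as about the same as in the gas phase. For toluene, the conductor-like model lowers the barrier by 0.3 kcal/mol; SMD raises it by 0.5 kcal/mol: both count as about the same as in the gas phase. Acetonitrile and toluene leave the barrier about where the other does, 0.3 kcal/mol apart, both in the conductor-like model. Charges are IAO charges. The labelled atoms are C10, C6, C1, C2, C4 and C7 of the ring that carries the pentafluorophenyl group, along with C3 and C8 of the methylene bridge; at them C1-C8 and C7-C3 break, C3-C8 rises to a double bond, C1-C6, C1-C2, C10-C7 and C7-C4 gain double-bond character, and C6-C10 and C4-C2 give up double-bond character. Signs aside, the labelled atoms bear about as much charge at the transition state as at the reactant end of the path. Of every 100 steps computed alike whose labelled atoms bear about as much charge, signs aside, at the transition state, acetonitrile in the conductor-like model lowers the barrier in 48, leaves it about the same in 35 and raises it in 17: this step is one of the 48 with the lower barrier; in SMD acetonitrile leaves this step's barrier about the same.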